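Question: what does "the barrier" mean for the displacement of bromide from `CCC(Br)CC` by the anion `[O-]O`, and how many correct values does it have?

Start with the structures as drawn, `O[O-:6].CC[CH:7](CC)[Br:8]>>CC[CH:7](CC)[O:6]O.[Br-:8]`. The attacking oxygen O6 bears the formal negative charge and is bonded to a second oxygen, which carries the hydrogen. C7 bears one hydrogen, two ethyl groups and Br8. The O6-C7 bond forms and the C7-Br8 bond breaks, and the negative charge ends on the free bromide `[Br-]` beside `CCC(CC)OO`.

The forecaster reasoned that an oxygen anion with a lone-pair-bearing neighbour would be unusually reactive at carbon, and that its small size should let it reach C7 at little cost. The forecaster thought that the two ethyl groups would hamper the approach and push the barrier up. Bromide was expected to leave readily. The forecaster argued that the polar medium would stabilise the compact anion ahead of the transition state, where the charge was pictured as spread over oxygen and bromine. For the reaction energy, the forecaster reasoned that a stronger bond to oxygen would replace a weaker bond to bromine, and that the charge would move to a polarizable atom. It reasoned that better solvation of the small anion should take back part of this gain.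

A convention is needed now: barriers are counted from the separated molecules; the geometries were optimised in that medium too; unless something else is named they are given in electronic energy, in a conductor-like polarizable continuum model of acetonitrile, at ωB97M-V/def2-TZVP//B3LYP-D3(BJ)/ma-def2-SVP (with p functions on hydrogen). Under it the saddle point has a barrier in electronic energy above the separated molecules at ωB97M-V/def2-TZVP//B3LYP-D3(BJ)/ma-def2-SVP (with p functions on hydrogen) in a conductor-like polarizable continuum model of acetonitrile that comes to 3.9 kcal/mol. The blind forecast of 20.0 kcal/mol for the barrier in electronic energy above the separated molecules at ωB97M-V/def2-TZVP//B3LYP-D3(BJ)/ma-def2-SVP (with p functions on hydrogen) in a conductor-like polarizable continuum model of acetonitrile came out 16.1 kcal/mol too high. On the energy of the whole step, the blind forecast of -38.0 kcal/mol for the reaction energy in electronic energy between the separate, relaxed molecules of the two sides at ωB97M-V/def2-TZVP//B3LYP-D3(BJ)/ma-def2-SVP (with p functions on hydrogen) in a conductor-like polarizable continuum model of acetonitrile came out 11.9 kcal/mol too high.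

Now the kind of energy is varied. For the vibrational ground state, going from electronic energy to electronic energy with zero-point energy at B3LYP-D3(BJ)/ma-def2-SVP (with p functions on hydrogen) in a conductor-like polarizable continuum model of acetonitrile moves the barrier, counted from the separated molecules, by 0.3 kcal/mol, which counts as about the same. With thermal terms, going from electronic energy to enthalpy at B3LYP-D3(BJ)/ma-def2-SVP (with p functions on hydrogen) in a conductor-like polarizable continuum model of acetonitrile moves the barrier, counted from the separated molecules, by 0.3 kcal/mol, which counts as about the same. The free energy is another matter: going from electronic energy to free energy (harmonic, 1 atm) at B3LYP-D3(BJ)/ma-def2-SVP (with p functions on hydrogen) in a conductor-like polarizable continuum model of acetonitrile raises the barrier, counted from the separated molecules, by 10.5 kcal/mol. With the low modes treated after Grimme, the calculation yields a barrier in free energy (low modes after Grimme, 1 atm) above the separated molecules at ωB97M-V/def2-TZVP//B3LYP-D3(BJ)/ma-def2-SVP (with p functions on hydrogen) in a conductor-like polarizable continuum model of acetonitrile that comes to 14.9 kcal/mol. The standard state of a free energy names the concentration at which every species is taken, either that of an ideal gas at atmospheric pressure or the molar one used for dissolved species. At the molar state the same saddle point shows a barrier in free energy (low modes after Grimme, 1 M) above the separated molecules at ωB97M-V/def2-TZVP//B3LYP-D3(BJ)/ma-def2-SVP (with p functions on hydrogen) in a conductor-like polarizable continuum model of acetonitrile that comes to 13.0 kcal/mol.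

Finally the starting point of the count. The two partners can form a complex ahead of the saddle point, and from that zero one obtains a barrier in electronic energy above the complex of the two partners at ωB97M-V/def2-TZVP//B3LYP-D3(BJ)/ma-def2-SVP (with p functions on hydrogen) in a conductor-like polarizable continuum model of acetonitrile that comes to 9.3 kcal/mol. From that same complex the computed structures give a barrier in free energy (low modes after Grimme, 1 atm) above the complex of the two partners at ωB97M-V/def2-TZVP//B3LYP-D3(BJ)/ma-def2-SVP (with p functions on hydrogen) in a conductor-like polarizable continuum model of acetonitrile that comes to 9.8 kcal/mol.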